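What happens to the bonds in `[H]/N=[C:6](/[N:2]=[CH:5]/C(=C)O)[O:3]C>>C=C(O)[CH:5]([N:2]=[C:6]=N)[O:3]C`, and what does each reacting atom bear at the end?

Start with the two single bonds at stake: C5-O3 has to form and C6-O3 has to break. A carbon-oxygen bond forms, a carbon-oxygen bond breaks, a carbon-nitrogen single bond becomes a double bond and a carbon-nitrogen double bond becomes a single bond: this pattern the step shares with the other members of its class, steps that start from one molecule, all from a public data set, all recomputed at one level. The class takes in which changing bonds share an atom and leaves out all else in a structure; in size the members go up to 9 non-hydrogen atoms.

The reactant is an open chain with no ring as drawn. C6 is its centre: a double bond ties it to a terminal nitrogen that carries one hydrogen, and single bonds tie it to N2 and to O3. O3 carries a methyl group. N2 is double-bonded to C5. C5 bears one hydrogen and a carbon that holds a hydroxyl group and a double bond to a methylene end. In the step, C5-N2 drops to a single bond, and C6-N2 rises to a double bond. At the saddle point the reacting atoms C5, N2, C6 and O3 form a ring of four atoms. What is new in the product `C=C(O)[CH:5]([N:2]=[C:6]=N)[O:3]C` sits at two centres: C5 now bears the methoxy group beside N2, its hydrogen and the hydroxyl-bearing carbon, and C6 now holds a double bond to each nitrogen and no oxygen.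

Both barriers count from the minimum at the reactant end of the path, at B3LYP-D3(BJ)/def2-SVP in the gas phase, with geometries and harmonic frequencies of that level; in this class one molecule passes through the saddle point. No vibration is ever at rest; what all of them keep at absolute zero is the zero-point energy, and its change enters the barrier. This step's barrier is 53.1 kcal/mol in electronic energy and 50.8 kcal/mol with zero-point energy: a correction of -2.3 kcal/mol. Among 66 steps of this class the correction runs from -2.8 kcal/mol to -1.3 kcal/mol in four cases of five, with -2.2 kcal/mol as its median; the step told here lies inside that range. With 2.2 kcal/mol taken off, the electronic barrier met the barrier with zero-point energy within 0.9 kcal/mol in at least four of five counted steps; the same serves for a further step of the class. Checked on this step itself: 50.9 kcal/mol from the rule, 50.8 kcal/mol from the calculation, a distance of 0.1 kcal/mol, inside the margin.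

How often such an estimate holds was counted on some computed cases of the class; for further cases it may hold less often.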